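`O=[C:5]1[CH:8]=[C:2](Cl)[C@@H:3]1c1ccco1`

Which bonds have to be made and broken among C5, C8, C2 and C3 in this reaction: `O=[C:5]1[CH:8]=[C:2](Cl)[C@@H:3]1c1ccco1>>O=[C:5]=[CH:8]/[C:2](Cl)=[CH:3]/c1ccco1`? As drawn, from left to right, this step is an electrocyclic ring opening of a cyclobutenone to a vinylketene.

Take the reactant atom by atom. You have a four-membered ring of the carbons C5, C8, C2 and C3. C5 is the carbonyl carbon: it carries the oxygen by a double bond and is joined to C8 and to C3 by single bonds. C8 bears one hydrogen and is joined to C2 by the double bond of the ring. C2 bears the chlorine. C3 bears one hydrogen and a furan ring, attached through the furan carbon next to the furan oxygen, and it is the one stereocentre of the molecule as drawn. So the chlorine and the furan ring stand on neighbouring ring atoms, and the carbonyl carbon is joined directly to the carbon with the furan ring.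

What has to break? One bond, C5-C3, the ring bond between the carbonyl carbon and the carbon with the furan ring. What has to form between atoms that were apart? Nothing: each pair of atoms joined in the product is already joined in the ring. The other three changes are changes of order along the chain C5, C8, C2, C3. C5-C8 rises to a double bond. C8-C2 drops to a single bond. C2-C3 rises to a double bond.

What do you have at the end? An open chain: C5 now carries two double bonds, one to oxygen and one to C8, and C3, with its hydrogen and its furan ring, is joined by a double bond to C2, the carbon with the chlorine.

Both barriers count from the minimum at the reactant end of the path, at B3LYP-D3(BJ)/def2-SVP, with geometries and harmonic frequencies of that level, as an ideal gas at 298.15 K and 1 atm; in this class one molecule passes through the saddle point. Added here are the changes in zero-point energy and thermal enthalpy and the entropy term, which is minus the temperature times the change in entropy. In electronic energy 16.6 kcal/mol, in free energy 15.5 kcal/mol: this reaction's correction comes to -1.1 kcal/mol. 96 reactions of the class are counted: their median correction is -1.4 kcal/mol, and four of five run from -2.0 kcal/mol to -1.0 kcal/mol; here it lies inside that range. For a further reaction of the class: its electronic barrier less 1.4 kcal/mol, margin 0.6 kcal/mol: enough in at least four of five counted reactions. 16.6 kcal/mol less 1.4 kcal/mol leaves 15.2 kcal/mol; computed: 15.5 kcal/mol; the gap, 0.3 kcal/mol, lies inside the margin.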